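Two molecules in front of me: `C=CC` and `O=CNO`. With labels they read `C=[CH:4]C` and `O=[CH:6][NH:5]O`. The products are `C=[C:4](C)[CH:6]=O` and `[NH2:5]O`. I go through the bonds one by one. C4-H4 breaks. N5-C6 breaks. C4-C6 forms. H4-N5 forms. The reacting atoms make a ring of four atoms at the transition state. C4 carries a methyl group and sits in the double bond of the alkene. C6 is the formyl carbon. N5 carries a hydroxyl group.

I take up the forecast made from the structures alone. The forecaster thought at once that nothing activates this exchange. It reasoned that the vinylic bond from carbon to hydrogen is strong and not acidic. It reasoned that the amide bond enjoys a stabilisation that must be given up. The four-membered arrangement was thought to be electronically unfavourable. The barrier should therefore be very high, in the forecaster's view.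

Some help was admitted too. The forecaster argued that C4 could begin bonding to the formyl carbon through its pi electrons. It mistakenly thought that the methyl group on C4 would support developing positive character there, but such bonding puts that character on the terminal alkene carbon, not on C4. The forecaster pictured the lone pair on nitrogen twisting out of conjugation and then accepting the hydrogen. The hydroxyl group should make the nitrogen a somewhat better leaving group but a weaker base, the forecaster reasoned. With these points weighed, the forecaster guessed a barrier toward the low side of its range.

Then the geometry. The forecaster expected the leaving nitrogen to be substantially detached from the carbonyl carbon. It pictured an acylium-like formyl fragment left over. N5-C6 would thus be strongly stretched against the reactant. The hydrogen was expected to be partly transferred from carbon to nitrogen. H4-N5 should then be noticeably longer than a finished bond of its kind.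

Last, the position. The forecaster judged that the hydrogen would be about evenly shared and that the amide bond would be heavily but not completely broken. It concluded that the transition state should be central.

That is the forecast. I turn to the calculation.

Bond orders (Wiberg, IAO basis) and IAO charges are ours, at B3LYP-D3(BJ)/def2-SVP on the geometries of the RGD1 data set. The saddle point and the energies are that set's own: electronic energies at B3LYP-D3/TZVP in the gas phase, each side as the set optimised it, each molecule on its own. The set assigned the saddle point to this reaction with a trained classifier, and it reports no path followed from it at a DFT level.

I begin with the hydrogen. The optimised saddle point has H4-N5 measuring 1.31 Å at the transition state. On that distance, the forecast of 1.35 Å for H4-N5 came out 0.04 Å too long, which counts as a hit. On its other side I find C4-H4 measuring 1.39 Å.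

Next the amide bond. Here the structure shows N5-C6 measuring 1.59 Å. The forecast of 2.00 Å for N5-C6 came out 0.41 Å too long. The bond orders of the two breaking bonds go with this: the bond order of C4-H4 at the transition state, 0.37, is smaller than that of N5-C6, 0.78.

The new carbon-carbon contact completes the ring. I read C4-C6 measuring 1.92 Å at the transition state, with a C4-C6 bond order of 0.49.

Now the energies. I take the product side before the climb. The calculation gives a 5.7 kcal/mol reaction energy. For the way back there is a reverse barrier above the separate products that comes to 60.4 kcal/mol. In the forward direction the step has a 66.2 kcal/mol barrier above the separate reactants. As for the height, the blind forecast of 85.0 kcal/mol for the barrier came out 18.8 kcal/mol too high.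

How far has each bond come at the saddle point? For the two that form: C4-C6 has made 47% of its change in bond order at the transition state, and H4-N5 has made 44% of its change in bond order. For the two that break: C4-H4 has made 61% of its change in bond order, and N5-C6 has made 38% of its change in bond order. Over the whole ring, the four forming and breaking bonds have made 48% of their change in bond order on average. The spread among them is expressed by a synchronicity of 0.91 at the transition state. Where the saddle point lies is the one question left: the blind forecast that the transition state would be central holds: the saddle point is central.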